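Student: In `C1CC1[N+:6](=[CH2:5])[O-:4].C[C:8]#[C:9]Br>>C[C:8]1=[C:9](Br)[CH2:5][N:6](C2CC2)[O:4]1`, which atoms become joined to which, and what does the barrier of this step come to?

Tutor: Begin with the groups at the reacting atoms as drawn. In `C1CC1[N+:6](=[CH2:5])[O-:4]`, N6 carries a cyclopropyl ring and a formal positive charge. O4 is bonded to N6 and bears a formal negative charge. C5 is a methylene end, doubly bonded to N6 and carrying two hydrogens. In `C[C:8]#[C:9]Br`, a triple bond joins C8 and C9. A methyl group sits on C8 and a bromine atom sits on C9, and neither of these two carbons carries a hydrogen. The step drawn here, read from left to right, is a 1,3-dipolar cycloaddition of a nitrone to an alkyne.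

Now follow the atoms. O4, N6 and C5 make a chain with N6 in the middle, and the two ends of that chain are the atoms that take up new bonds. C5 is joined to C9, the carbon with the bromine atom, and C5-C9 forms. O4 is joined to C8, the carbon with the methyl group, and O4-C8 forms. In the same step, C5-N6 drops to a single bond and C9-C8 drops to a double bond. At the saddle point, O4, N6, C5, C9 and C8 form a ring of five atoms.

The product, `C[C:8]1=[C:9](Br)[CH2:5][N:6](C2CC2)[O:4]1`, holds a new ring closed by C5-C9 and O4-C8, with a double bond inside it between C8 and C9. C5 is now a methylene group between N6 and C9, and N6 and O4 carry no formal charge.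

Barriers from the separated molecules, in electronic energy, in the gas phase, on geometries optimised at B3LYP-D3(BJ)/def2-SVP. From M06-2X/def2-TZVP to ωB97M-V/def2-TZVP this step's barrier goes from 14.5 kcal/mol to 12.8 kcal/mol: by -1.7 kcal/mol. Its class, 194 steps computed alike, has a median of -1.2 kcal/mol for that change, with eight of ten from -1.9 kcal/mol to -0.8 kcal/mol: this step lies inside that span. Add the class's median to a barrier at M06-2X/def2-TZVP: in eight of ten or more of these steps the sum lay within 0.7 kcal/mol of the barrier at ωB97M-V/def2-TZVP; on a next step of the class allow for as much. This step's own sum, 13.3 kcal/mol, misses its barrier at ωB97M-V/def2-TZVP by 0.5 kcal/mol: within the allowance.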